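`CC(C)(Cl)[C:1]#[CH:9].C[BH:6]C`

Which bonds have to be made and broken among C9, C1, B6 and H6 in `CC(C)(Cl)[C:1]#[CH:9].C[BH:6]C>>CC(C)(Cl)/[CH:1]=[CH:9]/[B:6](C)C`?

As drawn, from left to right, this step is a hydroboration of an alkyne by a free monomeric borane, boron and hydrogen adding to one side over four centres.

What stands on the left? The alkyne `[CH:9]#[C:1]C(C)(C)Cl` ends in C9, which carries one hydrogen, and C1 joins the triple bond to a carbon bearing two methyl groups and a chlorine. The borane `C[BH:6]C` has two methyl groups and H6 on B6.

What stands on the right? One molecule, `C[B:6](C)/[CH:9]=[CH:1]/C(C)(C)Cl`. C9-B6 and C1-H6 are new bonds, and B6-H6 breaks: H6 passes from B6 to C1.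

What sits at the reacting atoms in the product? C9 bears B6 beside its own hydrogen, and C1 bears the former H6. B6 is bound to three carbons. C9-C1, drawn triple in the alkyne, is drawn double in the product.

The comparison is of electronic energies in the gas phase; the geometries come from B3LYP-D3(BJ)/def2-SVP and stay the same at both levels; each reaction energy is taken between the separate, relaxed molecules of the two sides.

For this step the calculation gives a reaction energy of -56.7 kcal/mol at B3LYP-D3(BJ)/def2-SVP and of -53.2 kcal/mol at ωB97M-V/def2-TZVP: a shift of +3.5 kcal/mol.

Over 104 counted steps of this class, the same change of level shifts the reaction energy by +3.6 kcal/mol in the median, by +2.8 kcal/mol to +4.4 kcal/mol in eight of ten; among those counted, this step lies inside that span.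

Given a further step of the class, the reaction energy at ωB97M-V/def2-TZVP is estimated as the one at B3LYP-D3(BJ)/def2-SVP plus 3.6 kcal/mol, allowing 0.8 kcal/mol, as far as that span reaches from the median; what the margin covers is the shift's spread among the counted steps, not the error of either level.

This step by the rule: -56.7 kcal/mol plus 3.6 kcal/mol comes to -53.1 kcal/mol; the calculation at ωB97M-V/def2-TZVP has -53.2 kcal/mol; the two values lie 0.1 kcal/mol apart, inside the margin.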